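Take the step as drawn, `CC(C)(C)[N+:9](=[CH2:8])[CH-:1]/[CH:3]=[C:10](/C)[CH3:4]>>CC(C)(C)[N:9]([CH3:8])/[CH:1]=[CH:3]\[C:10](C)=[CH2:4]`, and look at what sits on the reacting atoms. What does N9 carry? It holds a tert-butyl group and a formal positive charge, and it has a double bond to C8, a methylene end. Next to N9 stands C1, which bears the formal negative charge and is joined to C3. C3 has a double bond to C10, and C10 carries two methyl groups. One of those methyl carbons is C4, and it holds H4.

Now walk along the chain from C4 and you pass C10, C3, C1, N9 and finally reach C8. What has to happen? H4-C4 breaks and H4-C8 forms. In the drawing, C4-C10 rises to a double bond, C3-C1 rises to a double bond, C10-C3 drops to a single bond and N9-C8 drops to a single bond. The step drawn here, read from left to right, is a [1,6] shift of hydrogen from a methyl group, cis to the dipole on the far carbon of the vinyl group, to the methylene end of a vinyl azomethine ylide, giving an N-methyl-1-aminodiene.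

The saddle point and the minima on both sides were optimised at B3LYP-D3(BJ)/def2-SVP. Every other level you meet today is a single point on those structures. So here are your questions: what does each change of level do to this barrier, and how high does the barrier stand at each one? One convention comes before any number: energies are given in electronic energy at B3LYP-D3(BJ)/def2-SVP in the gas phase and a barrier is counted from the reactant at its lowest located minimum, unless something else is named.

Begin with the level whose functional carries the same name as the one used for the geometry. In electronic energy in the gas phase, the change from B3LYP-D3(BJ)/def2-SVP to B3LYP/6-31G(d)//B3LYP-D3(BJ)/def2-SVP raises the barrier, counted from the reactant at its lowest located minimum, by 2.3 kcal/mol (this shift includes the effect of dropping the dispersion correction). Now turn to a different functional. In electronic energy in the gas phase, the change from B3LYP-D3(BJ)/def2-SVP to M06-2X/6-311+G(d,p)//B3LYP-D3(BJ)/def2-SVP raises the barrier, counted from the reactant at its lowest located minimum, by 2.2 kcal/mol. Next comes a third functional, with the basis set of the geometry's own level. In electronic energy in the gas phase, the change from B3LYP-D3(BJ)/def2-SVP to ωB97X-D/def2-SVP//B3LYP-D3(BJ)/def2-SVP moves the barrier, counted from the reactant at its lowest located minimum, by 0.9 kcal/mol: the two values count as about the same. Now keep that functional and change the basis set. In electronic energy in the gas phase, the change from B3LYP-D3(BJ)/def2-SVP to ωB97X-D/def2-TZVP//B3LYP-D3(BJ)/def2-SVP raises the barrier, counted from the reactant at its lowest located minimum, by 1.6 kcal/mol.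

And the barriers themselves, in the same order? Level after level on the same structures (the saddle point and the minima on both sides, from B3LYP-D3(BJ)/def2-SVP), the barrier in electronic energy above the reactant at its lowest located minimum in the gas phase reads 7.0 kcal/mol at B3LYP-D3(BJ)/def2-SVP, 9.3 kcal/mol at B3LYP/6-31G(d), 9.2 kcal/mol at M06-2X/6-311+G(d,p), 6.1 kcal/mol at ωB97X-D/def2-SVP and 8.6 kcal/mol at ωB97X-D/def2-TZVP.

Now the other end of the path: where does the product stand against the reactant? For the geometry's own structures, the calculation gives a reaction energy of -19.1 kcal/mol at B3LYP-D3(BJ)/def2-SVP in the gas phase, in electronic energy, between the reactant and the product, each at its lowest located minimum. The single points then bring a reaction energy of -18.5 kcal/mol at B3LYP/6-31G(d)//B3LYP-D3(BJ)/def2-SVP in the gas phase, in electronic energy, between the reactant and the product, each at its lowest located minimum. Next you have a reaction energy of -22.8 kcal/mol at M06-2X/6-311+G(d,p)//B3LYP-D3(BJ)/def2-SVP in the gas phase, in electronic energy, between the reactant and the product, each at its lowest located minimum. The third functional comes with a reaction energy of -23.6 kcal/mol at ωB97X-D/def2-SVP//B3LYP-D3(BJ)/def2-SVP in the gas phase, in electronic energy, between the reactant and the product, each at its lowest located minimum, and its second basis set closes the series with a reaction energy of -23.0 kcal/mol at ωB97X-D/def2-TZVP//B3LYP-D3(BJ)/def2-SVP in the gas phase, in electronic energy, between the reactant and the product, each at its lowest located minimum.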